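`FC(F)[C:9]1=[C:8](Cl)[CH2:4][N:1]=[N:7][CH2:6]1>>FC(F)[C:9]([C:8](Cl)=[CH2:4])=[CH2:6].[N:1]#[N:7]`

`C[Si](C)(C)[C:9]1=[C:8](Cl)[CH2:4][N:1]=[N:7][CH2:6]1>>C[Si](C)(C)[C:9]([C:8](Cl)=[CH2:4])=[CH2:6].[N:1]#[N:7]`

One class holds both reactions shown: taken from left to right as drawn, either one is a retro-Diels-Alder loss of dinitrogen from a 3,6-dihydropyridazine to a diene.

One group is all that separates the two structures: the difluoromethyl member has a difluoromethyl group on C9, and the trimethylsilyl member has a trimethylsilyl group on that same carbon. On the left-hand side of each reaction stands one molecule, a six-membered ring of C9, C8, C4, N1, N7 and C6, with chlorine on C8, a double bond between C8 and C9 and a double bond between N1 and N7. On the right-hand side stand two molecules, an open-chain diene and dinitrogen. Two bonds break, C4-N1 and C6-N7. These are the two links between the ring carbons and the nitrogens, so N1 and N7 stand apart on the right-hand side, joined by a triple bond. C4-C8 rises to a double bond, C9-C6 rises to a double bond, and C8-C9 drops to a single bond. C4 and C6 are the two methylene ends of the diene. The changed group stands on C9 on both sides. That puts it on an atom whose bonds to C8 and C6 change, and next to C6, whose bond to N7 breaks, while the broken C4-N1 bond lies further off, beyond C8.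

One definition serves both members: right-hand side less left-hand side, taken between the separate, relaxed molecules of the two sides; reactants and products keep their gas-phase structures, and the solvent model is applied to these in a single-point calculation; the four reaction energies are electronic energies, computed at B3LYP-D3(BJ)/def2-SVP; lower means more negative or less positive, and a lower member is named only where the two differ by more than 1.0 kcal/mol.

In the gas phase the difluoromethyl member shows a reaction energy of -29.7 kcal/mol, the trimethylsilyl member one of -27.6 kcal/mol; the difference comes to 2.1 kcal/mol, and the lower value belongs to the difluoromethyl member.

The reaction energies in a conductor-like polarizable continuum model of toluene are -28.1 kcal/mol (the difluoromethyl member) and -25.7 kcal/mol (the trimethylsilyl member); the difference comes to 2.4 kcal/mol, and the lower value belongs to the difluoromethyl member.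

On paper, the trimethylsilyl member's reaction forwards and the difluoromethyl member's backwards add up to an exchange, whose energy is the trimethylsilyl member's reaction energy less the difluoromethyl member's.

As the medium changes, the difluoromethyl member's reaction energy shifts by +1.6 kcal/mol, the trimethylsilyl member's by +1.9 kcal/mol: the difference goes from +2.1 kcal/mol to +2.4 kcal/mol, a change of 0.3 kcal/mol.

The count for this class covers 315 pairs built from 253 reactions: a pair's difference changes by a median of 0.2 kcal/mol, against 1.7 kcal/mol for a reaction energy alone, both as sizes; in eight pairs out of ten the change is 0.4 kcal/mol or less; 240 pairs can be ranked in the gas phase, and in the conductor-like model of toluene the ranking is unchanged in 233, reversed in none and lost, as too close, in 7; this pair was itself counted for the class.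

In the case of one more pair from this class, take the difference in the conductor-like model of toluene to be its value in the gas phase: within 0.4 kcal/mol of that value eight times out of ten; of the 240 ranked pairs the ranking survives in 233; for a single reaction energy the median shift is 1.7 kcal/mol: at least twice a difference's 0.2 kcal/mol; the counts compare one setting with the other and give no verdict on the continuum model.

For this pair the rule is off by 0.3 kcal/mol, a miss within the 0.4 kcal/mol that covers eight pairs in ten; the difluoromethyl member stays the lower member, in the gas phase and in the conductor-like model of toluene.

How often such an estimate holds was counted on some computed cases of the class; for further cases it may hold less often.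

With the geometries unchanged, a better level, ωB97M-V/def2-TZVP, gives gas-phase reaction energies of -35.6 kcal/mol for the difluoromethyl member and -33.8 kcal/mol for the trimethylsilyl member.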